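`N/[N:4]=[CH:5]\N.C=[CH:2][NH:9]N`

N9-C5 forms, C2-N4 forms and N9-C2 breaks in this reaction as drawn: `N/[N:4]=[CH:5]\N.C=[CH:2][NH:9]N>>C=[CH:2][N:4](N)[CH:5](N)[NH:9]N`. This step is classed by the bonds that change in it: two carbon-nitrogen bonds form, a carbon-nitrogen bond breaks and a carbon-nitrogen double bond becomes a single bond; the other members are steps that start from two molecules, taken from a public data set and computed anew, that share this pattern. The sorting looks at the changing bonds and at which of them share an atom, at nothing beyond in the molecules; the members hold up to 10 non-hydrogen atoms.

The open-chain molecule `N/[CH:5]=[N:4]\N` holds three nitrogens and one carbon. Its carbon, C5, carries one hydrogen and an amino group and is double-bonded to N4, and N4 carries a second amino group. The other molecule, `C=[CH:2][NH:9]N`, is a hydrazine with a vinyl group on one nitrogen. C2, the inner carbon of that vinyl group, carries one hydrogen and is double-bonded to a methylene end. Its single bond runs to N9, which carries one hydrogen and an amino group. In this way the vinyl group changes nitrogens. C5-N4 drops to a single bond. At the saddle point, C2, N4, C5 and N9 make up a ring of four atoms. What is new in the product `C=[CH:2][N:4](N)[CH:5](N)[NH:9]N` is this: N4 now bears the vinyl group beside its amino group, and C5 now bears N9, which keeps its hydrogen and its amino group.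

One level throughout, B3LYP-D3(BJ)/def2-SVP, geometries and harmonic frequencies included; 298.15 K, ideal gases at 1 atm each; in this class two molecules meet at the saddle point; each barrier is taken from the separated molecules. From electronic to Gibbs free energy a barrier adds three changes: zero-point energy, thermal enthalpy, and entropy times minus the temperature. The electronic barrier of this step, 49.5 kcal/mol, becomes 64.4 kcal/mol in free energy: the correction amounts to +14.9 kcal/mol. At the saddle point the two partners travel and tumble as one body; the free motion that is lost shows in the entropy term, +14.7 kcal/mol by itself. Among 102 steps of this class the correction runs from +12.0 kcal/mol to +15.1 kcal/mol in four cases of five, with +13.9 kcal/mol as its median; the step told here lies inside that range. A margin of 1.9 kcal/mol around the electronic barrier plus 13.9 kcal/mol took in at least four in five of these steps: keep it for a further step. Here: 63.4 kcal/mol by the sum, 64.4 kcal/mol by the calculation: 1.0 kcal/mol apart, inside the margin.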